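Which bonds change in the step `c1ccc([NH2+:9][BH3-:8])cc1.C/[CH:5]=[N:3]/C>>c1ccc([NH:9][BH2:8])cc1.C[CH2:5][NH:3]C`, and how high is its barrier? H9-N3 and H8-C5 have to be made, H9-N9 and B8-H8 have to be broken, and C5-N3 drops to a single bond. The step drawn here, read from left to right, is a transfer of two hydrogens from an amine borane to an imine.

The amine borane is `[BH3-:8][NH2+:9]c1ccccc1`. Its nitrogen, N9, bears the phenyl ring, B8, H9 and one further hydrogen, and it carries a formal positive charge. Its boron, B8, bears N9, H8 and two further hydrogens, and it carries a formal negative charge. The two formal charges cancel, so the molecule as a whole is neutral. The two hydrogens that change partners therefore start on neighbouring atoms, H9 on N9 and H8 on B8. The six-membered phenyl ring takes part in none of the bond changes.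

The imine is `C/[CH:5]=[N:3]/C`. C5 bears a methyl group and one hydrogen, N3 bears a methyl group and no hydrogen, and the two methyl groups are drawn on opposite sides of the C5-N3 double bond. Each end of that double bond receives one hydrogen: H9 passes from N9 to N3, and H8 passes from B8 to C5.

The products are `[BH2:8][NH:9]c1ccccc1` and `C[CH2:5][NH:3]C`. In the first, N9 now bears the phenyl ring, B8 and one hydrogen, B8 bears two hydrogens, and neither atom has a formal charge. In the second, N3 now bears a hydrogen and C5 bears two.

Geometries from B3LYP-D3(BJ)/def2-SVP; on them electronic energies in the gas phase, barriers from the separated molecules. 2.6 kcal/mol at B3LYP-D3(BJ)/def2-SVP, 7.0 kcal/mol at B3LYP-D3(BJ)/def2-TZVP: this step's barrier moves by +4.4 kcal/mol between the two. Its class, 52 steps computed alike, has a median of +4.4 kcal/mol for that change, with eight of ten from +4.1 kcal/mol to +5.5 kcal/mol: this step lies inside that span. For a next step of this class computed alike: add the class's median to the barrier at B3LYP-D3(BJ)/def2-SVP and allow for 1.1 kcal/mol: in eight of ten or more of these steps the sum lay that near the barrier at B3LYP-D3(BJ)/def2-TZVP. For this step the sum is 7.0 kcal/mol and the barrier at B3LYP-D3(BJ)/def2-TZVP 7.0 kcal/mol: 0.0 kcal/mol apart, within the allowance; taken as it is, the barrier at B3LYP-D3(BJ)/def2-SVP misses that at B3LYP-D3(BJ)/def2-TZVP by 4.4 kcal/mol; this step is one of the 52 steps counted.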